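Three drawn bonds are made or broken in `C[CH2:1][C@H:5](CC(F)F)[N+:2](C)(C)[O-:9]>>C/[CH:1]=[CH:5]/CC(F)F.C[N:2](C)[OH:9]`: H1-O9 forms, H1-C1 breaks and C5-N2 breaks. C1-C5 rises to a double bond.

On the left stands one molecule. N2 bears a formal positive charge and is bonded to two methyl groups, to O9 and to C5. O9 bears a formal negative charge. C5 carries a side chain that ends in a carbon with two fluorines, and its neighbour C1 carries a methyl group and H1. On the right stand two molecules: the carbon chain has become `C/[CH:1]=[CH:5]/CC(F)F`, and N2, O9 and H1 are found in `CN(C)O`.

The step drawn here, read from left to right, is a Cope elimination.

The structures say which atoms change partners. They leave three questions open. How high is the saddle point between these two ends? How does that height change from one level of theory to another on the same geometries? And where does the step end in energy?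

Take the height. The setting, unless another is named: electronic energy, ωB97M-V/def2-TZVP//B3LYP-D3(BJ)/def2-SVP, the gas phase, with a barrier measured from the reactant at its lowest located minimum. The calculation places the saddle point at a barrier of 26.6 kcal/mol above the reactant at its lowest located minimum, in electronic energy at ωB97M-V/def2-TZVP//B3LYP-D3(BJ)/def2-SVP in the gas phase.

Now the same structures go through the other levels. On the geometries optimised at B3LYP-D3(BJ)/def2-SVP, the saddle point's and those of the minima on both sides, the barrier in electronic energy above the reactant at its lowest located minimum in the gas phase comes to 18.7 kcal/mol at B3LYP-D3(BJ)/def2-SVP, 20.4 kcal/mol at B3LYP/6-31G(d), 19.5 kcal/mol at PBE0-D3(BJ)/def2-SVP and 26.6 kcal/mol at ωB97M-V/def2-TZVP.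

How does each value stand against the level that supplied the geometries? That level is the reference for the next two comparisons. In electronic energy in the gas phase, the change from B3LYP-D3(BJ)/def2-SVP to B3LYP/6-31G(d)//B3LYP-D3(BJ)/def2-SVP raises the barrier, counted from the reactant at its lowest located minimum, by 1.7 kcal/mol. In electronic energy in the gas phase, the change from B3LYP-D3(BJ)/def2-SVP to PBE0-D3(BJ)/def2-SVP//B3LYP-D3(BJ)/def2-SVP moves the barrier, counted from the reactant at its lowest located minimum, by 0.8 kcal/mol: the two values count as about the same.

What remains is the last question, the energy of the two ends of the path. The step has a reaction energy of -6.6 kcal/mol between the minima at the two ends of the path, in electronic energy at B3LYP-D3(BJ)/def2-SVP in the gas phase. The same path shows a reaction energy of -2.7 kcal/mol between the minima at the two ends of the path, in electronic energy at ωB97M-V/def2-TZVP//B3LYP-D3(BJ)/def2-SVP in the gas phase.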